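`c1c(Cl)cc(Cl)cc1CO[C:7](=[O:5])[N:4]1[CH2:8][CH2:1][C:10]([CH2:9]NC(c2cc3c([nH]c(=O)o3)cc2)=O)([CH2:3][CH2:2]1)[OH:6]`

A hydroxyl group and a methylene sit together on the ring carbon C10. That methylene, C9, carries an amide nitrogen, and the amide runs out to a benzene ring fused to an oxazolone ring. Across the ring, N4 carries C7, the carbonyl carbon of a carbamate. C7 holds the carbonyl oxygen O5 and an ester oxygen, and a benzylic methylene leads from that ester oxygen to a benzene ring bearing chlorine atoms. Here is the whole molecule: `c1c(Cl)cc(Cl)cc1CO[C:7](=[O:5])[N:4]1[CH2:8][CH2:1][C:10]([CH2:9]NC(c2cc3c([nH]c(=O)o3)cc2)=O)([CH2:3][CH2:2]1)[OH:6]`.

I look for what moves. The ring itself moves, C3-C2-N4-C8-C1-C10. C1 and C3 flank C10, and C2 and C8 flank N4. The amide arm and the benzylic arm hang off the ring at opposite ends, and I treat them as passengers.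

The motion is a piperidine ring passing out of its chair.

Start and end carry the same bonds. I am tracing a change of shape and nothing else.

The neural network potential OrbMol v2 produced both geometries and energies.

I put my questions down before reading on. How do C9 and O6 stand on C10 in the starting chair? Where does the ring go when it leaves? Does N4 stay pyramidal along the way, or does it go planar? Does the carbamate stay planar at the top? How deep is the ring's pucker at each point? What does the trip cost in energy?

I take them in turn. C9 on C10 is equatorial and O6 on C10 is axial in the starting chair. The two minima are a chair and a boat-like form.

Now the ring nitrogen. The total of the bond angles around N4 goes from about 350° in the chair to 360° at the top and to about 360° in the boat-like form.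

Now the carbamate. At the top the departure from flat about N4-C7 comes to about 0°.

Last comes the overall fold. At the top the total pucker of the ring comes to 0.57 Å; it is 0.56 Å in the chair and 0.72 Å in the boat-like form.

The shape is settled, and the energies remain. The potential approximates ωB97M-V/def2-TZVPD. I want a single scale for all of them.

Counting starts at the starting minimum, with gas-phase electronic energy.

Getting out of the chair takes an 8.1 kcal/mol barrier.

A single starting conformer underlies the barrier.

The end lies 4.9 kcal/mol above the start. The boat-like form then faces a return barrier of 3.2 kcal/mol.

One loose end remains on my page. Whether this chair is the lower of the two was not computed.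

Other ways out of this chair, and the other chair, were not computed.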